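Start with the drawing. The hydroxymethyl member is `C[C@@]1(CO)C[C@H:8]2[CH:7]=[N:4][C@@H:3]1[N:1]=[N:9]2` and the methyl member is `CC1(C)C[C@@H:8]2[CH:7]=[N:4][C@H:3]1[N:1]=[N:9]2`. C3 carries N1, N4 and one hydrogen, and C8 carries N9, C7 and one hydrogen. N1 and N9 are joined by a double bond. Next to C3 stands a quaternary carbon with a methyl group in both members. Its other group is the one change: hydroxymethyl in one member, methyl in the other. The change sits next to a reacting atom, on a carbon that itself keeps all its bonds.

The step as drawn: `C[C@@]1(CO)C[C@H:8]2[CH:7]=[N:4][C@@H:3]1[N:1]=[N:9]2>>C[C@@]1(CO)C[CH:8]=[CH:7][N:4]=[CH:3]1.[N:9]#[N:1]`. C8-N9 breaks and N1-C3 breaks, and N1 and N9 leave as `N#N`. C8-C7 rises to a double bond, C3-N4 rises to a double bond, and N4-C7 drops to a single bond.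

What should the change do? The forecaster reasoned that the hydroxyl proton could reach toward the lone pairs of N1 or N9 in the reactant. That contact should stabilize the reactant minimum. The forecaster expected it to be weaker at the transition state, with the nitrogen fragment moving away. The hydroxymethyl member would then start from a deeper well and have further to climb. The forecaster also reasoned that inductive withdrawal by the hydroxyl would push the same way, since loss of dinitrogen should be eased by donation into the ring. The forecaster expected the methyl member to have the lower barrier, and it reasoned that the remote position of the group would limit the gap.

The level is ωB97M-V/def2-TZVP//B3LYP-D3(BJ)/def2-SVP in the gas phase and the energies are given in electronic energy, unless something else is named; a barrier is counted from the reactant at its lowest located minimum. Barrier by barrier: the blind forecast that the methyl member would have the lower barrier holds: the barrier in electronic energy above the reactant at its lowest located minimum at ωB97M-V/def2-TZVP//B3LYP-D3(BJ)/def2-SVP in the gas phase for the hydroxymethyl member, 12.9 kcal/mol, is higher than that for the methyl member, 10.8 kcal/mol. Side by side, the barrier in electronic energy above the reactant at its lowest located minimum at ωB97M-V/def2-TZVP//B3LYP-D3(BJ)/def2-SVP in the gas phase of the hydroxymethyl member lies 2.1 kcal/mol above that of the methyl member. The blind forecast of 1.5 kcal/mol for the gap by which the methyl member would lie below the other, both barriers taken in electronic energy above the reactant at its lowest located minimum at ωB97M-V/def2-TZVP//B3LYP-D3(BJ)/def2-SVP in the gas phase, came out 0.6 kcal/mol too small, which counts as a hit.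

Now the two transition states. By bond order is meant the Wiberg bond order in the IAO basis, by charge the IAO charge, at B3LYP-D3(BJ)/def2-SVP. The varied group stands next to C3. The bond to ask about is N1-C3, then C8-N9, then the charges on the atoms of both bonds. The two members are about the same in the share of its change in bond order that C8-N9 has made, the share of its change in bond order that N1-C3 has made, the charge on C8, the charge on N9, the charge on N1 and the charge on C3, all at the transition state. Inside one member: at the transition state of the hydroxymethyl member, C8-N9 and N1-C3 are about equally far along. On the position along the path, the transition state is early in both members.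

Where the step ends: the reaction energy in electronic energy between the separate, relaxed molecules of the two sides at ωB97M-V/def2-TZVP//B3LYP-D3(BJ)/def2-SVP in the gas phase for the methyl member, -33.8 kcal/mol, is lower than that for the hydroxymethyl member, -32.6 kcal/mol.

One further pair of barriers: the barrier in electronic energy above the reactant at its lowest located minimum at B3LYP-D3(BJ)/def2-SVP in the gas phase for the hydroxymethyl member, 11.0 kcal/mol, is higher than that for the methyl member, 7.5 kcal/mol.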